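Notes on one step, read from the drawing: `c1c(C[N:6](Cc2oc3ccccc3c2)C)c2c(cccn2)cc1.C[CH2:3][Br:4]>>C[N@@+:6](Cc1cc2ccccc2o1)(Cc1cccc2cccnc12)[CH2:3]C.[Br-:4]`. N6 carries three carbon groups: a methyl group, a methylene bearing a benzofuran ring, and a methylene bearing a quinoline ring. N6 bears no hydrogen. C3 is the methylene of the bromoethane, with a methyl group and Br4 on it. The substrate holds a second nitrogen, in the quinoline ring, and the drawn product has that atom unchanged. In the product N6 has four different carbon groups and a formal positive charge, and Br4 stands alone as bromide. In kind, the step is a substitution of halide by a tertiary amine. So one bond forms, N6-C3, and one breaks, C3-Br4.

What I want to know: how long are these two bonds at the saddle point, what bond order does each have there, how do N6, C3 and Br4 line up, which partner gives up charge, and what is the barrier?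

For scale, the two drawn sides have C3-Br4 measuring 1.96 Å at the path's reactant end and N6-C3 measuring 1.51 Å at the path's product end. The saddle point shows lengths of 2.06 Å for N6-C3 and 2.49 Å for C3-Br4 at the saddle point. How straight is the line through the three atoms? C3 stands between N6 and Br4, with N6-C3-Br4 at 158° at the saddle point.

For the bonding, GFN2-xTB supplied charges and Wiberg bond orders. How much of each bond is there in that structure? The transition state has N6-C3 with a bond order of 0.30 at the saddle and C3-Br4 with a bond order of 0.57. Which partner gives up charge, and which takes it up? The substrate has given up charge at the saddle point, and the bromoethane has taken up charge at the transition state.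

Now the height. For that, note that gas-phase electronic energy is meant, counted from the separated molecules, where nothing else is named. The neural network potential OrbMol v2 gave the geometries and energies. The calculation gives a 21.9 kcal/mol barrier. The barrier comes from a single initial conformer. The potential aims to copy ωB97M-V in def2-TZVPD.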